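One bond has to be made and one has to be broken in `COC(=O)C[C:1](=[CH2:4])[CH2:6][S@@:8](C)=[O:7]>>COC(=O)C[C:1]([CH2:4][O:7][S:8]C)=[CH2:6]`: C4-O7 forms and C6-S8 breaks. As drawn, from left to right, this step is a [2,3]-sigmatropic rearrangement of an allylic sulfoxide or selenoxide (the Mislow-Evans type).

The reactant is a methyl ester. Its carbonyl carbon is joined through a methylene group to C1, the middle carbon of the allyl unit. C1 bears no hydrogen and has three carbon neighbours: that methylene group, the terminal methylene C4, to which it is double-bonded, and the methylene C6, to which it is singly bonded. C6 carries S8, the sulfur of the sulfoxide. S8 also bears a methyl group and the oxygen O7, drawn with a double bond, and it is a stereocentre with a defined configuration as drawn. In the reactant, C4, C1, C6, S8 and O7 make an open chain, with C4 at one end and O7 at the other, and the new bond joins these two ends. At the saddle point the reacting atoms form a ring of five atoms. C1-C6 rises to a double bond. C4-C1 drops to a single bond, and S8-O7 drops to a single bond as well. The product is a sulfenate ester: C4 now bears O7, S8 now has two single bonds, one to O7 and one to its methyl group, and C6 is the new terminal methylene. The stereocentre drawn at S8 is gone. The ester group and its methylene link stand outside the reacting atoms and are the same on both sides of the arrow.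

Electronic energies in the gas phase, barriers from the reactant at its lowest located minimum; both levels on geometries from B3LYP-D3(BJ)/def2-SVP. At B3LYP-D3(BJ)/def2-SVP this step's barrier is 15.8 kcal/mol, at ωB97M-V/def2-TZVP 29.9 kcal/mol: a move by +14.1 kcal/mol. Among the 63 steps of its class computed alike the median move is +12.1 kcal/mol; between +7.2 kcal/mol and +13.2 kcal/mol lie eight of ten: this step lies over the upper end of that span. A next step of this class computed alike: its barrier at B3LYP-D3(BJ)/def2-SVP plus the class's median, give or take 4.9 kcal/mol, is what to expect at ωB97M-V/def2-TZVP: it held in eight of ten or more of these steps. This step's own sum, 27.9 kcal/mol, misses its barrier at ωB97M-V/def2-TZVP by 2.0 kcal/mol: within the allowance; the allowance is the longer of the span's two sides, so a step beyond the span's nearer end can still lie within the allowance; without the median added the miss is 14.1 kcal/mol; this step is itself among the 63 steps counted.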